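`Fc1ccc[c:2]([N:9]=[N+:5]=[N-:7])[n:6]1`

What sits where, before anything else? The drawn reactant carries an azide group on C2, and C2 stands next to the ring nitrogen N6. A fluorine sits on the other carbon beside N6. The reaction as drawn is `Fc1ccc[c:2]([N:9]=[N+:5]=[N-:7])[n:6]1>>Fc1ccc[c:2]2[n:9][n:5][n:7][n:6]12`. As drawn, from left to right, this step is an azide-tetrazole ring closure. The terminal nitrogen of the azide group is N7, and the new bond N6-N7 joins it to the ring nitrogen. The drawn product has a five-membered ring fused to the six-membered one.

What might one expect from these structures alone? The forecaster reasoned that the azide must bend and that N6 must turn its lone pair toward N7. The fluorine should drain electron density from that lone pair, and the barrier should then sit a little above the usual range. The forecaster reasoned that the lone pairs of fluorine and N7 would repel in the closed form. The forecaster concluded that the closure should be slightly uphill rather than downhill.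

How high is the saddle point, then? A barrier means something only once its terms are fixed: barriers are counted from the reactant at its lowest located minimum; unless something else is named they are given in electronic energy, in the gas phase, at ωB97M-V/def2-TZVP//B3LYP-D3(BJ)/def2-SVP. The calculation arrives at a 23.5 kcal/mol barrier in electronic energy above the reactant at its lowest located minimum at ωB97M-V/def2-TZVP//B3LYP-D3(BJ)/def2-SVP in the gas phase. The blind forecast of 23.0 kcal/mol for the barrier in electronic energy above the reactant at its lowest located minimum at ωB97M-V/def2-TZVP//B3LYP-D3(BJ)/def2-SVP in the gas phase was 0.5 kcal/mol too low, which counts as a hit.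

A careful reader next asks where the count starts. The minimum at the reactant end of the path is a starting point of its own, and from it the calculation has a 23.5 kcal/mol barrier in electronic energy above the minimum at the reactant end of the path at ωB97M-V/def2-TZVP//B3LYP-D3(BJ)/def2-SVP in the gas phase.

Does the answer hang on the functional? Keep the geometries and change the level: the barrier in electronic energy above the reactant at its lowest located minimum in the gas phase, always with the saddle point and the minima on both sides as optimised at B3LYP-D3(BJ)/def2-SVP, comes to 24.7 kcal/mol at B3LYP-D3(BJ)/def2-SVP, 24.5 kcal/mol at B3LYP-D3(BJ)/def2-TZVP, 27.0 kcal/mol at M06-2X/def2-TZVP, 25.3 kcal/mol at ωB97X-D/def2-TZVP and 23.5 kcal/mol at ωB97M-V/def2-TZVP. What does each level do against the level of the geometry? For the first comparison, set against B3LYP-D3(BJ)/def2-SVP, B3LYP-D3(BJ)/def2-TZVP//B3LYP-D3(BJ)/def2-SVP moves the barrier, counted from the reactant at its lowest located minimum, by 0.2 kcal/mol, which counts as about the same, both in electronic energy in the gas phase. For the second, set against B3LYP-D3(BJ)/def2-SVP, M06-2X/def2-TZVP//B3LYP-D3(BJ)/def2-SVP raises the barrier, counted from the reactant at its lowest located minimum, by 2.4 kcal/mol, both in electronic energy in the gas phase. For the third, set against B3LYP-D3(BJ)/def2-SVP, ωB97X-D/def2-TZVP//B3LYP-D3(BJ)/def2-SVP moves the barrier, counted from the reactant at its lowest located minimum, by 0.7 kcal/mol, which counts as about the same, both in electronic energy in the gas phase.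

Does a surrounding medium move the barrier? Four continuum treatments speak to that question. In the first, going from the gas phase to a conductor-like polarizable continuum model of acetonitrile at B3LYP-D3(BJ)/def2-SVP, in electronic energy, lowers the barrier, counted from the reactant at its lowest located minimum, by 1.2 kcal/mol. In the second, going from the gas phase to the SMD (solvation model based on density) continuum model of acetonitrile at B3LYP-D3(BJ)/def2-SVP, in electronic energy, lowers the barrier, counted from the reactant at its lowest located minimum, by 2.0 kcal/mol. In the third, going from the gas phase to a conductor-like polarizable continuum model of toluene at B3LYP-D3(BJ)/def2-SVP, in electronic energy, moves the barrier, counted from the reactant at its lowest located minimum, by 0.6 kcal/mol, which counts as about the same. In the fourth, going from the gas phase to the SMD (solvation model based on density) continuum model of toluene at B3LYP-D3(BJ)/def2-SVP, in electronic energy, lowers the barrier, counted from the reactant at its lowest located minimum, by 1.3 kcal/mol.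

Where does the step lead? The closure has a reaction energy of 10.7 kcal/mol in electronic energy between the minima at the two ends of the path at B3LYP-D3(BJ)/def2-SVP in the gas phase. The closure also has a reaction energy of 5.7 kcal/mol in electronic energy between the minima at the two ends of the path at ωB97M-V/def2-TZVP//B3LYP-D3(BJ)/def2-SVP in the gas phase. The two sides show a reaction energy of 5.7 kcal/mol in electronic energy between the separate, relaxed molecules of the two sides at ωB97M-V/def2-TZVP//B3LYP-D3(BJ)/def2-SVP in the gas phase. The blind forecast of 3.0 kcal/mol for the reaction energy in electronic energy between the separate, relaxed molecules of the two sides at ωB97M-V/def2-TZVP//B3LYP-D3(BJ)/def2-SVP in the gas phase was 2.7 kcal/mol too low.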